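`C[C:3]#[N+:1][CH-:9]/[C:5](C)=[N:6]/c1cc(F)cc(F)c1`

Methyl groups stand on C3 and on C5, and a difluorophenyl ring, with fluorine at both meta positions, stands on N6, as the reaction drawn here displays: `C[C:3]#[N+:1][CH-:9]/[C:5](C)=[N:6]/c1cc(F)cc(F)c1>>C[c:3]1[n:1][cH:9][c:5](C)[n:6]1-c1cc(F)cc(F)c1`. As drawn, from left to right, this step is a ring closure of a C-imidoyl nitrile ylide to an imidazole. The reactant `C[C:3]#[N+:1][CH-:9]/[C:5](C)=[N:6]/c1cc(F)cc(F)c1` is open-chained, and its backbone runs C3, N1, C9, C5, N6. C3 is joined to N1 by a triple bond, and N1 bears the formal positive charge. N1 is singly bonded to C9, a carbon with one hydrogen that bears the formal negative charge. C9 is singly bonded to C5, and C5 is joined to N6 by a double bond. C3 and N6 are the two ends of this backbone. The product `C[c:5]1[cH:9][n:1][c:3](C)[n:6]1-c1cc(F)cc(F)c1` is a five-membered ring with two nitrogen atoms and no formal charges. The one new bond is C3-N6, which closes the ring, and no bond of the reactant is gone. With the double bonds of the product placed as in the usual drawing of an imidazole, C3-N1 is a double bond, C9-C5 rises to a double bond, and C5-N6 drops to a single bond. On the product side, N6 is bonded to C3, C5 and the difluorophenyl ring. The methyl group on C3 stands between the two ring nitrogens, and the methyl group on C5 stands on the ring atom next to N6. Electronic energies in the gas phase are used throughout; a reaction energy is the difference between the reactant and the product, each at its lowest located minimum; both levels are run on one set of geometries, from B3LYP-D3(BJ)/def2-SVP. This step's reaction energy reads -52.0 kcal/mol at B3LYP/def2-SVP and -54.8 kcal/mol at B3LYP-D3(BJ)/def2-SVP: the reaction energy shifts by -2.8 kcal/mol. Within the class, over 43 counted steps, the shift has a median of -2.1 kcal/mol, eight of ten from -2.8 kcal/mol to -0.8 kcal/mol; this step is among those counted and lies at the lower end of that span. Given a further step of the class, the class's rule gives its reaction energy at B3LYP-D3(BJ)/def2-SVP as the one at B3LYP/def2-SVP less 2.1 kcal/mol, with a margin of 1.3 kcal/mol, as far as that span reaches from the median; it is the shift's spread that the margin measures: how near either level comes to the true value is another matter. For this step the rule yields -52.0 kcal/mol less 2.1 kcal/mol, that is -54.1 kcal/mol; at B3LYP-D3(BJ)/def2-SVP the calculation gives -54.8 kcal/mol, 0.7 kcal/mol away, inside the margin. On the same geometries the more reliable ωB97M-V/def2-TZVP gives this step a reaction energy of -61.8 kcal/mol.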